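`C[N:9]=[CH2:4].N[C:3](O)=[CH2:1]`

Four atoms make up the ring at the saddle point of this step: N9, C4, C1 and C3. N9 and C4 come from `[CH2:4]=[N:9]C`, where they share a double bond and N9 carries the methyl group. C1 and C3 come from `[CH2:1]=[C:3](N)O`, where they share a double bond and C3 carries the amino group and the hydroxyl group. Two bonds form, C4-C1 and N9-C3. C3-C1 drops to a single bond, and C4-N9 drops to a single bond. What comes out is `C[N:9]1[CH2:4][CH2:1][C:3]1(N)O`, a four-membered ring of one nitrogen and three carbons, with the amino and hydroxyl groups both on C3.

The saddle point and the minima on both sides were optimised at B3LYP-D3(BJ)/def2-SVP in the gas phase; each other level here is a single point on those structures. How high is the barrier to this ring closure at that level? What do the other levels give on the same structures? And how large is the shift at each one?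

For what follows, barriers are counted from the separated molecules; unless something else is named they are given in electronic energy, in the gas phase, at B3LYP-D3(BJ)/def2-SVP. The step from the two molecules to the ring has a barrier in electronic energy above the separated molecules at B3LYP-D3(BJ)/def2-SVP in the gas phase that comes to 39.3 kcal/mol.

Next come the single points on those same structures. The first of them gives a barrier in electronic energy above the separated molecules at B3LYP/def2-SVP//B3LYP-D3(BJ)/def2-SVP in the gas phase that comes to 45.2 kcal/mol. The second gives a barrier in electronic energy above the separated molecules at ωB97M-V/def2-TZVP//B3LYP-D3(BJ)/def2-SVP in the gas phase that comes to 41.9 kcal/mol.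

Now the shifts. Taking them in that order, at B3LYP-D3(BJ)/def2-SVP, in electronic energy, the D3(BJ) dispersion term lowers the barrier, counted from the separated molecules, by 5.8 kcal/mol. For the remaining level, in electronic energy in the gas phase, the change from B3LYP-D3(BJ)/def2-SVP to ωB97M-V/def2-TZVP//B3LYP-D3(BJ)/def2-SVP raises the barrier, counted from the separated molecules, by 2.6 kcal/mol.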